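Look first at what sits on the reacting atoms in `CC(=O)[c:2]1cc[c:1]([O:7][CH2:3][CH:8]=[CH2:9])[cH:11][cH:4]1`. C1 is a ring carbon that carries the ether oxygen O7, and O7 holds an allyl chain: C3, then C8, then the terminal C9. C11 is the ring carbon next to C1 and bears a hydrogen. The acetyl group stands on C2, across the ring from C1. Which bonds must change? O7-C3 breaks and C11-C9 forms. C1-O7 rises to a double bond and C3-C8 rises to a double bond, while C8-C9 drops to a single bond. The six reacting atoms close a ring at the transition state, and its shape is a boat. The product is `CC(=O)[C:2]1=[CH:4][C@H:11]([CH2:9][CH:8]=[CH2:3])[C:1](=[O:7])C=C1`, a ring ketone that carries the allyl group on C11.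

What would you expect for the energies? The forecaster reasoned that the ring gives up its cyclic conjugation in this step and does not get it back. It reasoned that the new carbonyl group and the conjugated acetyl group would return part of that cost, so the product should lie above the reactant. The forecaster thought the acetyl group would make the ring less willing to feed electrons into the new bond. It reasoned that the boat should cost extra over a chair.

Now the convention: energies are given in electronic energy at ωB97M-V/def2-TZVP//B3LYP-D3(BJ)/def2-SVP in the gas phase, unless something else is named, and a barrier is counted from the reactant at its lowest located minimum. How high is the saddle point? The calculation gives a barrier of 45.4 kcal/mol in electronic energy above the reactant at its lowest located minimum at ωB97M-V/def2-TZVP//B3LYP-D3(BJ)/def2-SVP in the gas phase. The blind forecast of 38.0 kcal/mol for the barrier in electronic energy above the reactant at its lowest located minimum at ωB97M-V/def2-TZVP//B3LYP-D3(BJ)/def2-SVP in the gas phase came out 7.4 kcal/mol too low. On the energy of the product side, the blind forecast of 6.0 kcal/mol for the reaction energy in electronic energy between the separate, relaxed molecules of the two sides at ωB97M-V/def2-TZVP//B3LYP-D3(BJ)/def2-SVP in the gas phase came out 3.7 kcal/mol too low.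

Now change the kind of energy and keep the saddle point. With vibrations included, going from electronic energy to electronic energy with zero-point energy lowers the barrier by 1.9 kcal/mol. One step on, going from electronic energy to enthalpy lowers the barrier by 2.0 kcal/mol. With entropy added the calculation gives a barrier of 44.2 kcal/mol in free energy (harmonic, 1 atm) above the reactant at its lowest located minimum at ωB97M-V/def2-TZVP//B3LYP-D3(BJ)/def2-SVP in the gas phase. What is the treatment of low modes after Grimme? Each vibration's entropy is placed between that of a harmonic oscillator and that of a free rotor, closer to the rotor the softer the vibration, while zero-point energy and enthalpy stay harmonic. With it, going from electronic energy to free energy (low modes after Grimme, 1 atm) lowers the barrier by 1.5 kcal/mol. At the other standard state the calculation gives a barrier of 43.9 kcal/mol in free energy (low modes after Grimme, 1 M) above the reactant at its lowest located minimum at ωB97M-V/def2-TZVP//B3LYP-D3(BJ)/def2-SVP in the gas phase.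

From where do you count? The path offers a second place to begin. There the calculation gives a barrier of 44.8 kcal/mol in electronic energy above the minimum at the reactant end of the path at ωB97M-V/def2-TZVP//B3LYP-D3(BJ)/def2-SVP in the gas phase.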